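Start with what is attached to the atoms that react. The boron partner `CO/[CH:2]=[CH:4]/[CH2:1][B:6](OC)OC` has a methoxy group on C2, and C2 is joined by a double bond to C4. C4 carries C1, a methylene carbon, and C1 carries B6, which holds two methoxy groups of its own. The other partner, `FC(F)[CH:5]=[O:7]`, has a carbonyl group, C5 double-bonded to O7, with one hydrogen and a difluoromethyl group on C5. The product as drawn is `CO[C@@H:2]([CH:4]=[CH2:1])[C@@H:5](C(F)F)[O:7][B:6](OC)OC`. As drawn, from left to right, this step is an allylboration of an aldehyde.

Going from one side to the other, C2-C5 forms: the carbon with the methoxy group bonds to the carbonyl carbon. B6-O7 forms and C1-B6 breaks, as B6 passes from C1 to the carbonyl oxygen. C4-C1 rises to a double bond, while C2-C4 and O7-C5 each drop to a single bond. In the product, C2 and C5 are neighbouring stereocentres, each drawn with a defined configuration. The vinyl group made up of C4 and C1 is bonded to C2, and B6 has three oxygens around it, O7 among them. At the saddle point the reacting atoms form a ring of six atoms in a boat shape: they lie roughly as in the boat form of cyclohexane, not as in its chair form.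

The barriers told here are electronic energies, all at B3LYP-D3(BJ)/def2-SVP; the zero of every barrier is the separated molecules; a solvent model enters by single points alone, on the geometries optimised in the gas phase. This step has a barrier of 3.6 kcal/mol in the gas phase and one of 4.4 kcal/mol in a conductor-like polarizable continuum model of toluene; the shift with the change of medium is +0.8 kcal/mol. Among the steps counted for the class, 56 in all, the barrier shifts by a median of +0.7 kcal/mol, in eight of ten steps by +0.4 kcal/mol to +1.3 kcal/mol; this step, itself counted, lies within that span. If a further step of this class is in question, the estimate of the barrier in the conductor-like model of toluene is the value in the gas phase plus 0.7 kcal/mol, plus or minus 0.6 kcal/mol (so far does the span reach from its median); the margin tells how well the one medium's barrier can stand in for the other's, nothing on the continuum model's accuracy; at 0.6 kcal/mol the margin is over half of the median's 0.7 kcal/mol: the rule says which way the barrier shifts rather than how far. With this step's own numbers the rule reads 3.6 kcal/mol plus 0.7 kcal/mol, or 4.3 kcal/mol, while the conductor-like model of toluene gives 4.4 kcal/mol; the two lie 0.1 kcal/mol apart, inside the margin; with nothing added the gap would be 0.8 kcal/mol. This step's gas-phase barrier is better taken from ωB97M-V/def2-TZVP, which on the same geometries gives 13.1 kcal/mol.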